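Let me talk you through this one. All four paths share the same two partners, the diene `C1CC1[C:8]([CH:5]=[CH2:7])=[CH2:4]` and the aldehyde `FC[CH:6]=[O:2]`, and all four close a six-membered ring that holds the oxygen O2. What do you see in the labels? The diene offers two methylene ends, C4 and C7, and the cyclopropyl group stands on C8, next to C4. The aldehyde offers C6 and O2. Each methylene end takes one of these two atoms, so two bonds form on every path, one carbon-carbon and one carbon-oxygen. In every product C8-C5 rises to a double bond, while C4-C8 and C5-C7 drop to a single bond. C6-O2 drops to a single bond as well.

Where, then, is the fork? It lies in which end meets which atom. On the meta paths C4 bonds to C6 and C7 bonds to O2, drawn here for the exo meta path: `C1CC1[C:8]([CH:5]=[CH2:7])=[CH2:4].FC[CH:6]=[O:2]>>FC[C@H:6]1[CH2:4][C:8](C2CC2)=[CH:5][CH2:7][O:2]1`. On the para paths the pairing is swapped, with C7 bonding to C6 and C4 bonding to O2, drawn here for the exo para path: `C1CC1[C:8]([CH:5]=[CH2:7])=[CH2:4].FC[CH:6]=[O:2]>>FC[C@H:6]1[CH2:7][CH:5]=[C:8](C2CC2)[CH2:4][O:2]1`. Each pairing comes with two shapes of transition state, exo and endo, on the same six reacting atoms. That leaves you four names: exo meta, exo para, endo meta and endo para. Two questions are open. Which pairing and which shape go with the lowest barrier? And how do the transition states differ?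

One note on terms: the bond orders are of Wiberg's kind, in the IAO basis and the charges are IAO charges, at B3LYP-D3(BJ)/def2-SVP.

Now walk to each saddle point in turn. How long are the new bonds there? We begin with 1.96 Å for C4-C6 and 2.21 Å for C7-O2 at the transition state of the exo meta path. Swap the pairing and you find 2.06 Å for C7-C6 and 2.06 Å for C4-O2 at the transition state of the exo para path. Next stand 1.97 Å for C4-C6 and 2.15 Å for C7-O2 at the transition state of the endo meta path, and then 2.03 Å for C7-C6 and 2.06 Å for C4-O2 at the transition state of the endo para path.

Time for energies: what follows is electronic energy at ωB97M-V/def2-TZVP on geometries from B3LYP-D3(BJ)/def2-SVP in the gas phase, with each barrier counted from the separated molecules, wherever nothing else is named. Each path ends in a ring, and the four ring closures come out in rising order of the reaction energy in electronic energy between the separate, relaxed molecules of the two sides at ωB97M-V/def2-TZVP//B3LYP-D3(BJ)/def2-SVP in the gas phase: the exo meta path, -31.1 kcal/mol, and the endo meta path, -30.8 kcal/mol, and the endo para path, -30.6 kcal/mol, and the exo para path, -30.6 kcal/mol, about the same. How high is each barrier? The calculation has them in rising order of the barrier in electronic energy above the separated molecules at ωB97M-V/def2-TZVP//B3LYP-D3(BJ)/def2-SVP in the gas phase: the endo meta path, 18.9 kcal/mol; the exo meta path, 20.8 kcal/mol; the endo para path, 22.8 kcal/mol; the exo para path, 24.6 kcal/mol. Now set the two meta paths side by side: the barrier in electronic energy above the separated molecules at ωB97M-V/def2-TZVP//B3LYP-D3(BJ)/def2-SVP in the gas phase of the exo meta path lies 1.9 kcal/mol above that of the endo meta path. In the calculation, the endo meta path is favoured over the exo meta path, of the paths computed.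

Let us take the transition states one question at a time. Which new bond has come further on the meta paths? C4-C6 is further along than C7-O2 at the transition state of the exo meta path, and at the transition state of the endo meta path, C7-O2 is less advanced than C4-C6. Where does each transition state stand on its path? The transition state of the exo meta path is early, and the transition state of the endo meta path is early. On the para paths, the transition state of the exo para path is central, and the transition state of the endo para path is central.

Now look at O2, the oxygen of the aldehyde. Its charge comes out in rising order of the charge on O2 at the transition state: the exo meta path, -0.49 e, and the endo meta path, -0.48 e, about the same; the endo para path, -0.45 e, and the exo para path, -0.45 e, about the same. Does the charge on O2 at the transition state go with the barrier?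

Among the four paths, in every pair that differs in both, the lower barrier in electronic energy above the separated molecules at ωB97M-V/def2-TZVP//B3LYP-D3(BJ)/def2-SVP in the gas phase goes with the more negative charge on O2 at the transition state; in two further pairs the barrier differs though that charge does not.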